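Let us start at the board with the frontier orbitals of the two molecules, and name them as we go: partner A is `CO[Si:9]OC`, which bears Si9, and partner B is `C[SiH:5](C)C1CC1`, which bears H5 and Si5. For partner A we write down the HOMO of partner A at -6.7 eV at B3LYP-D3(BJ)/def2-SVP and the LUMO of partner A at -1.0 eV at B3LYP-D3(BJ)/def2-SVP. For partner B we add the HOMO of partner B at -7.6 eV at B3LYP-D3(BJ)/def2-SVP and the LUMO of partner B at 1.5 eV at B3LYP-D3(BJ)/def2-SVP. Pairing each filled frontier orbital with the empty one of the other molecule gives us two gaps, and the gap from the HOMO of partner B to the LUMO of partner A at B3LYP-D3(BJ)/def2-SVP, 6.6 eV, is smaller than the gap from the HOMO of partner A to the LUMO of partner B at B3LYP-D3(BJ)/def2-SVP, 8.2 eV.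

Now we draw the whole reaction: `CO[Si:9]OC.C[SiH:5](C)C1CC1>>CO[SiH:9](OC)[Si:5](C)(C)C1CC1`. As drawn, from left to right, this step is an insertion of a silylene into the Si-H bond of a hydrosilane. Let us look at what surrounds the reacting atoms. Si9 carries two methoxy groups and no hydrogen. Si5 carries two methyl groups, a cyclopropyl group and H5. Reading across the arrow, we see that Si9-Si5 forms, Si9-H5 forms and Si5-H5 breaks, and H5 ends up on Si9. So two bonds form and one breaks.

How long are these three bonds at the transition state, and how far has each one come? The optimised saddle point has 2.44 Å for Si9-Si5 and 1.73 Å for Si9-H5 and 1.73 Å for Si5-H5 at the transition state. Before we go on, a word on terms: bond orders are Wiberg bond orders in the IAO basis and charges are IAO charges, at B3LYP-D3(BJ)/def2-SVP. We write down Si9-Si5 with a bond order of 0.59 at the transition state, Si9-H5 with a bond order of 0.52 and Si5-H5 with a bond order of 0.36. On average the three forming and breaking bonds stand at 61% of their change in bond order. Where does that put the saddle point between the two ends? This is a late transition state, and the path has a single stage. Which partner gives electrons on the way there? In the calculation, partner B has given up 0.07 e of charge at the transition state, and partner A has taken up 0.07 e of charge at the transition state.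

Let us turn to energies now, and fix our terms once more: unless the sentence names something else, read every energy as free energy (harmonic, 1 M) at ωB97M-V/def2-TZVP on geometries from B3LYP-D3(BJ)/def2-SVP in the gas phase and every barrier as measured from the complex of the two partners. What does it cost to bend each partner into its transition-state shape? Here the electronic distortion energy of partner B at B3LYP-D3(BJ)/def2-SVP in the gas phase, 29.1 kcal/mol, is larger than that of partner A, 7.2 kcal/mol. How high is the climb from the complex? We arrive at a 27.3 kcal/mol barrier at ωB97M-V/def2-TZVP//B3LYP-D3(BJ)/def2-SVP in the gas phase, in free energy (harmonic, 1 M), above the complex of the two partners. And where does the step end? The path closes with a reaction energy of -19.5 kcal/mol at ωB97M-V/def2-TZVP//B3LYP-D3(BJ)/def2-SVP in the gas phase, in free energy (harmonic, 1 M), between the minima at the two ends of the path.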